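`CS(=O)(=O)[C:6]([CH:5]=[CH2:7])=[CH2:9].N#C[C:2](C#N)=[CH2:8]`

A methylsulfonyl group sits on C6 and two cyano groups sit on C2 in the reaction `CS(=O)(=O)[C:6]([CH:5]=[CH2:7])=[CH2:9].N#C[C:2](C#N)=[CH2:8]>>CS(=O)(=O)[C:6]1=[CH:5][CH2:7][CH2:8][C:2](C#N)(C#N)[CH2:9]1`. C6 has a double bond to C9 and a single bond to C5, and C5 has a double bond to C7. C2 has a double bond to C8, and C8 bears no substituent. The step drawn here, read from left to right, is a Diels-Alder reaction. The new bonds are C7-C8 and C9-C2, and the ring of the drawn product has six atoms. C5-C6 rises to a double bond. C7-C5 drops to a single bond, C6-C9 drops to a single bond and C8-C2 drops to a single bond.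

The forecaster reasoned that the two cyano groups would make the C2-C8 double bond a strong acceptor and that the transition state should be easy to reach. It reasoned that the methylsulfonyl group would draw electron density from the diene, so the donor-acceptor match should be only moderate. The diene would also need a cis-like conformation, and that should cost some energy. The forecaster judged the barrier from the balance of dienophile activation against this mismatch. For the overall energy change, the forecaster reasoned that the two new single bonds would outweigh the two lost pi bonds by a large margin. It expected the cyano groups to lose their conjugation once C2 becomes saturated, and that loss should take back part of the gain.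

The setting, unless another is named: electronic energy, ωB97M-V/def2-TZVP//B3LYP-D3(BJ)/def2-SVP, the gas phase, with a barrier measured from the separated molecules. The calculation finds a barrier that comes to 13.5 kcal/mol above the separated molecules, in electronic energy at ωB97M-V/def2-TZVP//B3LYP-D3(BJ)/def2-SVP in the gas phase. The blind forecast of 15.0 kcal/mol for the barrier in electronic energy above the separated molecules at ωB97M-V/def2-TZVP//B3LYP-D3(BJ)/def2-SVP in the gas phase turned out 1.5 kcal/mol too high, which counts as a hit.

That count starts from the separated molecules. The complex of the two partners is a second starting point, and there the climb is a barrier that comes to 16.9 kcal/mol above the complex of the two partners, in electronic energy at ωB97M-V/def2-TZVP//B3LYP-D3(BJ)/def2-SVP in the gas phase. Counted from the complex of the two partners the barrier in electronic energy at B3LYP-D3(BJ)/def2-SVP in the gas phase is 4.9 kcal/mol higher than counted from the separated molecules. The depth of the complex is no sharp number here: in a double-zeta basis close partners borrow each other's basis functions, and that lowers both the complex and the transition state by a few kcal/mol against the separated molecules.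

The method can now change while the structures stay fixed. Keeping the structures of the saddle point and of the minima on both sides as B3LYP-D3(BJ)/def2-SVP gave them, the barrier in electronic energy above the separated molecules in the gas phase is 6.2 kcal/mol at B3LYP-D3(BJ)/def2-SVP, 14.7 kcal/mol at B3LYP/6-31G(d), 5.2 kcal/mol at B3LYP-D3(BJ)/6-31G(d), 11.2 kcal/mol at M06-2X/6-311+G(d,p) and 13.5 kcal/mol at ωB97M-V/def2-TZVP. Three of these values also come as shifts. First, set against B3LYP-D3(BJ)/def2-SVP, B3LYP/6-31G(d)//B3LYP-D3(BJ)/def2-SVP raises the barrier, counted from the separated molecules, by 8.5 kcal/mol; both barriers are in electronic energy in the gas phase. Second, set against B3LYP-D3(BJ)/def2-SVP, B3LYP-D3(BJ)/6-31G(d)//B3LYP-D3(BJ)/def2-SVP moves the barrier, counted from the separated molecules, by 1.0 kcal/mol: the two values count as about the same; both barriers are in electronic energy in the gas phase. Third, set against B3LYP-D3(BJ)/def2-SVP, M06-2X/6-311+G(d,p)//B3LYP-D3(BJ)/def2-SVP raises the barrier, counted from the separated molecules, by 5.0 kcal/mol; both barriers are in electronic energy in the gas phase.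

The medium comes last, with two continuum models for each of two solvents. The barrier, counted from the separated molecules, falls by 1.4 kcal/mol on the way from the gas phase into a conductor-like polarizable continuum model of acetonitrile, at B3LYP-D3(BJ)/def2-SVP, in electronic energy. With the second model, the barrier, counted from the separated molecules, falls by 2.7 kcal/mol on the way from the gas phase into the SMD (solvation model based on density) continuum model of acetonitrile, at B3LYP-D3(BJ)/def2-SVP, in electronic energy. The other solvent takes the same two models in turn. The barrier, counted from the separated molecules, moves by 0.8 kcal/mol on the way from the gas phase into a conductor-like polarizable continuum model of toluene, at B3LYP-D3(BJ)/def2-SVP, in electronic energy: the two values count as about the same. In the second of them, the barrier, counted from the separated molecules, falls by 1.1 kcal/mol on the way from the gas phase into the SMD (solvation model based on density) continuum model of toluene, at B3LYP-D3(BJ)/def2-SVP, in electronic energy.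

What remains is where the step leads, the ring of `CS(=O)(=O)C1=CCCC(C#N)(C#N)C1`. The two sides differ by a -50.3 kcal/mol reaction energy between the separate, relaxed molecules of the two sides, in electronic energy at ωB97M-V/def2-TZVP//B3LYP-D3(BJ)/def2-SVP in the gas phase. The blind forecast of -38.0 kcal/mol for the reaction energy in electronic energy between the separate, relaxed molecules of the two sides at ωB97M-V/def2-TZVP//B3LYP-D3(BJ)/def2-SVP in the gas phase turned out 12.3 kcal/mol too high. The path has a -47.0 kcal/mol reaction energy between the minima at the two ends of the path, in electronic energy at ωB97M-V/def2-TZVP//B3LYP-D3(BJ)/def2-SVP in the gas phase. The geometry's own level has a -41.9 kcal/mol reaction energy between the minima at the two ends of the path, in electronic energy at B3LYP-D3(BJ)/def2-SVP in the gas phase.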